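Bonds to make in `C/[N:6]=[N+:1](\C)[N-:5]C(=O)C(F)(F)F.C/[CH:7]=[CH:9]\C>>C[N:6]1[N:1](C)[N:5](C(=O)C(F)(F)F)[C@@H:9](C)[C@H:7]1C`: N6-C7 and N5-C9. The product `C[C@@H:7]1[C@H:9](C)[N:5](C(=O)C(F)(F)F)[N:1](C)[N:6]1C` is a ring of five atoms. Nothing breaks outright. N6-N1 drops to a single bond, and C7-C9 drops to a single bond.

The one thing I change is the group on N5: methyl in `C/[N:6]=[N+:1](\C)[N-:5]C`, trifluoroacetyl in `C/[N:6]=[N+:1](\C)[N-:5]C(=O)C(F)(F)F`. The alkene `C/C=C\C` stays the same in both. N5 gains a bond in this step, and the group sits directly on it.

Open questions for later me: what does the swap do to the barrier? At the transition state, does the swap touch N5-C9, right beside the group, or N6-C7, across the chain? Where does the charge sit on the reacting atoms?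

Ground rules: barriers are counted from the separated molecules; unless something else is named they are given in electronic energy, in the gas phase, at ωB97M-V/def2-TZVP//B3LYP-D3(BJ)/def2-SVP. For the swap itself, going from the methyl member to the trifluoroacetyl member lowers the barrier in electronic energy above the separated molecules at ωB97M-V/def2-TZVP//B3LYP-D3(BJ)/def2-SVP in the gas phase by 12.3 kcal/mol, from 24.8 kcal/mol to 12.5 kcal/mol. And where does each step end? Here the reaction energy in electronic energy between the separate, relaxed molecules of the two sides at ωB97M-V/def2-TZVP//B3LYP-D3(BJ)/def2-SVP in the gas phase for the trifluoroacetyl member, -43.9 kcal/mol, is lower than that for the methyl member, -34.8 kcal/mol.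

Now the transition states. Bond orders are Wiberg bond orders in the IAO basis and charges are IAO charges, at B3LYP-D3(BJ)/def2-SVP. The transition state is early in both members.

The group stands on N5. The bond to ask about next is N5-C9. The two members are about the same in the share of its change in bond order that N5-C9 has made and the charge on C7, all at the transition state.

N6 is the other end of the nitrogen chain, with N1 between it and N5. The bond to ask about then is N6-C7. The share of its change in bond order that N6-C7 has made at the transition state of the methyl member, 37%, is smaller than that at the transition state of the trifluoroacetyl member, 44%. Inside one member, how do the two new bonds stand against each other? At the transition state of the methyl member, N6-C7 and N5-C9 are about equally far along.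

Charges now, starting at N5, the atom that carries the group. The charge on N5 at the transition state of the trifluoroacetyl member, -0.26 e, is more negative than that at the transition state of the methyl member, -0.23 e. On its new partner, C9, the charge on C9 at the transition state of the trifluoroacetyl member, -0.05 e, is more positive than that at the transition state of the methyl member, -0.11 e. On the terminal nitrogen, N6, the charge on N6 at the transition state of the methyl member, -0.23 e, is more negative than that at the transition state of the trifluoroacetyl member, -0.16 e.

Does the charge on N6 at the transition state go along with the barrier in this pair?

In this pair the lower barrier in electronic energy above the separated molecules at ωB97M-V/def2-TZVP//B3LYP-D3(BJ)/def2-SVP in the gas phase goes with the less negative charge on N6 at the transition state.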